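The forecaster could see the structures, which bonds change, the level and the medium, and it could see no number from the calculation. Note to self: start where it started, with the drawing.

The step as drawn: `CC(C)[C:4]#[N+:3][O-:1].CC[C:9]#[C:6]C>>CC[c:9]1[o:1][n:3][c:4](C(C)C)[c:6]1C`.

The step drawn here, read from left to right, is a 1,3-dipolar cycloaddition of a nitrile oxide to an alkyne.

Partner A is `CC(C)[C:4]#[N+:3][O-:1]`, which bears O1, N3 and C4, and partner B is `C[C:6]#[C:9]CC`, which bears C6 and C9.

Reading the labels on the left, C4 carries the isopropyl group and is joined to N3, and N3 is joined to O1. In partner B, C6 carries the methyl group and C9 carries the ethyl group. Reading the right side, C4 is joined to C6 and O1 is joined to C9, so a five-membered ring closes through O1, N3, C4, C6 and C9. Two bonds form, C4-C6 and O1-C9.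

The forecaster reasoned that an internal alkyne with no activating group would push the barrier up. It expected the branched group on C4 to push it further. The forecaster mistook C4 for the more nucleophilic end of partner A, which in a nitrile oxide is the oxygen, and reasoned that C4 would also be the more polarizable end. It expected C4-C6 to be shorter than O1-C9 at the transition state for that reason. The forecaster reasoned that the step should be strongly exothermic, with two pi bonds turned into two sigma bonds and an isoxazole ring gained. From that it expected an early transition state, with both forming bonds still stretched well beyond their final lengths.

So three questions go to the calculation: how long the two new contacts are at the saddle point, how far the bonding has moved there, and how high the climb is.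

The calculation locates a saddle point with a single imaginary frequency of 412i cm-1. Along the path the bonds change in one stage.

Carbon end of the ring first: the optimised structure has C4-C6 measuring 2.25 Å at the transition state. The forecast of 2.22 Å for C4-C6 came out 0.03 Å too short, which counts as a hit.

At the oxygen end, the same structure has O1-C9 measuring 2.33 Å. The forecast of 2.42 Å for O1-C9 came out 0.09 Å too long, which counts as a hit.

For scale, the finished ring has C4-C6 measuring 1.44 Å at the product end of the path and O1-C9 measuring 1.35 Å.

Distances alone give only part of the story, so bonding comes next. The bond orders are of Wiberg's kind, in the IAO basis and the charges are IAO charges, at B3LYP-D3(BJ)/def2-SVP.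

The two new contacts stand at C4-C6 with a bond order of 0.26 at the transition state and O1-C9 with a bond order of 0.19. The bonds of the old frameworks stand at N3-O1 with a bond order of 1.40, C4-N3 with a bond order of 2.13 and C6-C9 with a bond order of 2.53.

Charges are worth a glance at the two atoms of the oxygen end. The path opens with a charge of -0.39 e on O1 at the reactant end of the path and passes through a charge of -0.34 e on O1 at the transition state. Its partner atom starts with a charge of -0.06 e on C9 at the reactant end of the path and passes through a charge of -0.01 e on C9 at the transition state.

Now progress, bond by bond. C4-C6 stands at 21% of its change in bond order, and O1-C9 stands at 17% of its change in bond order. On average the two forming bonds stand at 19% of their change in bond order.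

Where on the path does that put the saddle point? The blind forecast that the transition state would be early holds: this is an early transition state.

Now the energies. What follows is electronic energy with zero-point energy at PBE0-D3(BJ)/def2-TZVP on geometries from B3LYP-D3(BJ)/def2-SVP in the gas phase, with each barrier counted from the separated molecules, wherever nothing else is named.

Over the whole step the calculation gives a -77.8 kcal/mol reaction energy in electronic energy with zero-point energy between the separate, relaxed molecules of the two sides at PBE0-D3(BJ)/def2-TZVP//B3LYP-D3(BJ)/def2-SVP in the gas phase.

Next, what each partner pays to reach the saddle-point shape. The electronic distortion energy of partner A at B3LYP-D3(BJ)/def2-SVP in the gas phase, 17.4 kcal/mol, is larger than that of partner B, 8.4 kcal/mol.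

Set against those costs stands an electronic interaction energy of -13.3 kcal/mol between the two distorted partners at the transition state at B3LYP-D3(BJ)/def2-SVP in the gas phase.

For the frontier orbitals, the gap from the HOMO of partner B to the LUMO of partner A at B3LYP-D3(BJ)/def2-SVP, 7.3 eV, is smaller than the gap from the HOMO of partner A to the LUMO of partner B at B3LYP-D3(BJ)/def2-SVP, 8.0 eV.

The climb itself appears at the geometry level as a barrier that comes to 12.6 kcal/mol in electronic energy above the separated molecules at B3LYP-D3(BJ)/def2-SVP in the gas phase.

The figure to keep is a barrier that comes to 16.2 kcal/mol in electronic energy with zero-point energy above the separated molecules at PBE0-D3(BJ)/def2-TZVP//B3LYP-D3(BJ)/def2-SVP in the gas phase.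

The blind forecast of 17.0 kcal/mol for the barrier in electronic energy with zero-point energy above the separated molecules at PBE0-D3(BJ)/def2-TZVP//B3LYP-D3(BJ)/def2-SVP in the gas phase came out 0.8 kcal/mol too high, which counts as a hit.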